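How high is the barrier that this ring must cross when it starts to move? We begin at the board and draw the molecule: `c1(ccc([O:3][C@H:9]2[C@@H:10]([C@@H:4]([C@H:8]([O:5]C(=O)C)[C@@H:1]([CH2:11][OH:7])[O:12]2)[O:6]C(=O)C)[O:2]C(=O)C)cc1)C=O`. OrbMol v2 (a neural network potential) produced both energies and geometries. We trace the ring first: C10-C9-O12-C1-C8-C4, with O12 as its one oxygen atom. The motion is a tetrahydropyran ring leaving its chair. Now we walk around the ring and name what it carries. Acetate esters sit on it through O2 at C10, O5 at C8 and O6 at C4. C9 is bonded to both O12 and O3, and O3 leads out to a benzene ring with an aldehyde group at the opposite ring position. C1 carries C11, a methylene group bearing a hydroxyl group, and H7 is the hydroxyl hydrogen. That arm can swing about the C1-C11 bond. O2 on C10 is equatorial, O3 on C9 is equatorial, C11 on C1 is equatorial, O5 on C8 is equatorial and O6 on C4 is axial in the starting chair. A chair with an axial group need not be the lower of the ring's two chairs. The drawing leaves us with questions. What shape does the ring reach? How deep is its pucker along the path? Does H7 travel toward O3? The ring sets out as a chair and finishes as a boat-like form. In the chair the total pucker of the ring is 0.58 Å, at the top of the barrier 0.54 Å, in the boat-like form 0.67 Å. In the chair the distance H7···O3 is 4.2 Å, at the top of the barrier 2.7 Å, in the boat-like form 2.0 Å. The potential imitates ωB97M-V with def2-TZVPD. With the shapes on the board, we write the energies beside them and ask where the path ends. Barriers start from the starting form, in gas-phase electronic energy. The path out of the chair demands a climb of 4.9 kcal/mol to the saddle point. The barrier comes from a single initial conformer. The end lies 3.3 kcal/mol above the start, and the boat-like form faces a return barrier of 1.6 kcal/mol. This is the first leg of a ring inversion; the way on to the other chair was not computed.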